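`[CH:4]#[N+:9][CH2-:3].COCC[C:8]#[CH:1]`

The question is what a phenyl group in place of hydrogen on C4 does to the barrier of this cycloaddition, and what it alters at the transition state.

The hydrogen member is drawn as `[CH:4]#[N+:9][CH2-:3].COCC[C:8]#[CH:1]>>COCC[C:8]1=[CH:1][CH2:3][N:9]=[CH:4]1`. Its three-atom component is `[CH:4]#[N+:9][CH2-:3]`: C3 is a methylene end with the formal negative charge, N9 carries the formal positive charge, and C4 is triply bonded to N9 and bears one hydrogen. The phenyl member has `c1ccc([C:4]#[N+:9][CH2-:3])cc1`, with the ring on C4 and the rest the same. The partner in both is `[CH:1]#[C:8]CCOC`: C1 is the terminal alkyne carbon with its hydrogen, and C8 carries the methoxyethyl chain. C4-C8 forms and C3-C1 forms. The drawn product `COCC[C:8]1=[CH:1][CH2:3][N:9]=[CH:4]1` has a five-membered ring with a carbon-nitrogen double bond. The varied group sits directly on a reacting atom, C4.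

From the structures the forecaster expected phenyl to work against the reaction. It reasoned that the ring would conjugate with the dipole and spread its charge, and that this would stabilise the starting molecule. It argued that a phenyl ring on C4 would have to twist and would press against the chain on C8. The forecaster concluded that the hydrogen member would have the lower barrier, and it gave a figure for the gap.

Barriers are counted from the separated molecules; unless something else is named they are given in electronic energy, in the gas phase, at ωB97M-V/def2-TZVP//B3LYP-D3(BJ)/def2-SVP. The blind forecast that the hydrogen member would have the lower barrier does not hold: the barrier in electronic energy above the separated molecules at ωB97M-V/def2-TZVP//B3LYP-D3(BJ)/def2-SVP in the gas phase for the hydrogen member, 11.4 kcal/mol, is higher than that for the phenyl member, 8.6 kcal/mol. On the size of the gap, the blind forecast of 3.0 kcal/mol for the gap by which the hydrogen member would lie below the other, both barriers taken in electronic energy above the separated molecules at ωB97M-V/def2-TZVP//B3LYP-D3(BJ)/def2-SVP in the gas phase, came out 5.8 kcal/mol too large. Going from hydrogen to phenyl on C4, the barrier in electronic energy above the separated molecules at ωB97M-V/def2-TZVP//B3LYP-D3(BJ)/def2-SVP in the gas phase of the phenyl member lies 2.8 kcal/mol below that of the hydrogen member.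

Now the two transition states. The charges are IAO charges and the bond orders are of Wiberg's kind, in the IAO basis, at B3LYP-D3(BJ)/def2-SVP. The phenyl group stands on C4, and the bond to ask about next is C4-C8, with C3-C1 as its partner. Across the reacting atoms, the two members are about the same in the share of its change in bond order that C4-C8 has made, the share of its change in bond order that C3-C1 has made, the charge on C3, the charge on C8 and the charge on C1, all at the transition state. Within the phenyl member, C3-C1 and C4-C8 are about equally far along at the transition state of the phenyl member. Along the path, the transition state is early in both members.

The atom that carries the varied group comes next, and the charge on C4 at the transition state of the phenyl member, 0.05 e, is more positive than that at the transition state of the hydrogen member, -0.13 e. At the end of the step, the reaction energy in electronic energy between the separate, relaxed molecules of the two sides at ωB97M-V/def2-TZVP//B3LYP-D3(BJ)/def2-SVP in the gas phase for the hydrogen member, -95.0 kcal/mol, and that for the phenyl member, -94.1 kcal/mol, are about the same.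

A final look goes to the level used for the geometries, where the barrier in electronic energy above the separated molecules at B3LYP-D3(BJ)/def2-SVP in the gas phase for the hydrogen member, 8.8 kcal/mol, is higher than that for the phenyl member, 5.4 kcal/mol.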